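Start with what sits at the reacting atoms in this step: `C[Si](C)(C)Cc1ccc[n:5][c:6]1[N:7]=[N+:4]=[N-:9]>>C[Si](C)(C)Cc1ccc[n:5]2[c:6]1[n:7][n:4][n:9]2`. The step drawn here, read from left to right, is an azide-tetrazole ring closure. What do you see on C6? It is a carbon of a pyridine ring, and it carries the azide group through N7. The three azide nitrogens run N7, N4, N9, with N9 at the free end. One ring neighbour of C6 is the ring nitrogen N5, which bears no substituent. The other ring neighbour is a carbon that carries a trimethylsilylmethyl group, a methylene linked to a silicon with three methyl groups. What about the formal charges? In the reactant N4 is drawn with a plus charge and N9 with a minus charge, and in the product both are drawn neutral. Which bond is new? N5-N9 forms, and it is the one bond drawn as forming. How many atoms does the new ring hold? Five: N5, C6, N7, N4 and N9. It shares the bond between N5 and C6 with the six-membered ring. C6-N7 gains double-bond character, and N4-N7 loses some. N4-N9, drawn double in the azide, becomes a bond of the new ring. Barriers are told in electronic energy, at B3LYP-D3(BJ)/def2-SVP; nothing was optimised in a solvent model: the gas-phase geometries are kept, and the energy in such a model is computed on them as they are; as its zero a barrier has the reactant at its lowest located minimum. From the gas phase to a conductor-like polarizable continuum model of toluene this step's barrier goes from 20.0 kcal/mol to 19.8 kcal/mol; that makes a shift of -0.2 kcal/mol. Among the steps counted for the class, 414 in all, the shifts centre on a median of -0.6 kcal/mol, with eight of ten inside -0.9 kcal/mol to -0.2 kcal/mol; this step is one of the counted; it lies at the upper edge of that span. For a further step that belongs to this class, the barrier in the conductor-like model of toluene is estimated as the one in the gas phase less 0.6 kcal/mol; that estimate has a margin of 0.4 kcal/mol, the farthest that the span runs from its median; such a margin leaves the continuum model's own error aside; the margin of this class is larger than half of its median shift (0.4 kcal/mol against 0.6 kcal/mol): in eight of ten counted steps the barrier shifts the same way, by -0.9 kcal/mol at one end and -0.2 kcal/mol at the other. With this step's own numbers the rule reads 20.0 kcal/mol less 0.6 kcal/mol, or 19.4 kcal/mol, beside 19.8 kcal/mol computed in the conductor-like model of toluene; the two lie 0.4 kcal/mol apart, inside the margin; without the 0.6 kcal/mol of the rule the gap is 0.2 kcal/mol, the smaller of the two: here the 0.6 kcal/mol takes the estimate further off.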